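How high is the barrier when an amide carbon and its nitrogen turn against each other, with an aromatic ring on that nitrogen? A neural network potential named OrbMol v2 produced both energies and geometries. The drawings come first, and each one is read from the carbonyl outward. The step, each time, is a rotation about the carbon-nitrogen bond of an N-aryl amide.

Case A, `c1c(Cl)cc[c:1](c1)[C:3](=[O:6])[N:5]([CH2:2]CC)[c:4]1sc(-c2cccc(c2)F)nn1`, has its carbonyl carbon C3 joined to a chlorophenyl ring through C1, with the chlorine opposite that junction. Its N5 carries two carbon groups: a propyl chain enters through C2, and C4 belongs to a thiadiazole ring, which bears a fluorophenyl ring at its far carbon.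

Case B, `c12cc(nn2CCN(C)C1)Nc1cc(-c2ccc(F)[c:9]([NH:11][C:8](c3[n:7]cc(nc3)C(C)(C)C)=[O:10])c2C)n[nH]c1=O`, is the one amide here with a hydrogen, H11, on its nitrogen N11. C8 bears a pyrazine ring with a tertiary butyl group on its far side, and the ring nitrogen N7 sits beside the carbon that bonds to C8. C9 belongs to a benzene ring whose flanking carbons hold a fluorine and a methyl group; a pyridazinone ring continues from the next carbon, and it leads through an amine nitrogen to a fused pair of rings.

Case C, `c1(-c2ccc(cc2)C)cc([nH]n1)[C:13](=[O:16])[N:17]([CH2:14]C)[c:15]1cnc(cc1)OC`, sets C13 on a pyrazole ring that holds a hydrogen on one ring nitrogen and a methylphenyl group on a ring carbon. N17 carries an ethyl group through C14 and a methoxypyridine ring through C15.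

How do these barriers rank? Barriers start from the first minimum, as gas-phase electronic energy. The computation gives a climb of 11.8 kcal/mol to the saddle point for case A. Alongside it stand a 16.9 kcal/mol barrier for case C and a saddle point 22.0 kcal/mol above the start for case B. Each barrier comes from one starting conformer only. The step of case A ends 1.8 kcal/mol above its start, and the second minimum of case C sits 4.3 kcal/mol above the first. From the lowest barrier to the highest the order is case A, case C, case B. The second minimum of case B sits 6.7 kcal/mol above the first. These are different molecules, so a gap in barrier need not come from the axis alone.

The atoms around each axis tell the rest of the story. In the form it leaves C4 of case A stands on the side of O6, and in the form it reaches C2 does. C3-N5 of case A reads 1.45 Å at the transition state, against 1.38 Å in the form it leaves and 1.39 Å in the form it reaches. C3-C1 of case A turns as well on the way, and a turn about N5-C4 of case A comes with the motion.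

C9 and H11 of case B trade places: C9 is on the side of O10 in the form it leaves, H11 in the form it reaches. C8-N11 of case B goes from 1.36 Å in the form it leaves to 1.44 Å in the transition structure and to 1.37 Å in the form it reaches. The contact H11···N7 of case B is 2.2 Å in the form it leaves, 3.4 Å in the transition structure and 3.8 Å in the form it reaches. A turn about C9-N11 of case B comes with the motion. The potential approximates ωB97M-V with def2-TZVPD.

The side of O16 of case C is held by C14 in the form it leaves and by C15 in the form it reaches. C13-N17 of case C is 1.36 Å in the form it leaves, 1.43 Å at the transition state and 1.36 Å in the form it reaches. N17-C15 of case C turns as well on the way. One transition state was located in each molecule, and more may exist.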